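Which alkene do I get when the hydrogen moves across, and what tells the two paths apart?

Start from the one structure that both paths share, `Cl[C:2][CH2:9]c1ccccn1`. C2 carries the chlorine, is bonded to C9 and has no hydrogen of its own. C9 carries the pyridine ring and two hydrogens, one of them named H9. The ring has six atoms, one of them nitrogen. C9 is joined to the ring carbon beside that nitrogen.

Now draw what each path does. One path is `Cl[C:2][CH2:9]c1ccccn1>>Cl/[CH:2]=[CH:9]/c1ccccn1`, and the other is `c1ccc([CH2:9][C:2][Cl:5])nc1>>c1ccc(/[CH:9]=[CH:2]\[Cl:5])nc1`. Read the two drawings bond by bond and you find the same changes on each: H9-C2 forms, H9-C9 breaks, and C9-C2 rises to a double bond. One hydrogen moves between two neighbouring carbons. In either product C2 bears the chlorine and the former H9, while C9 bears the ring and its remaining hydrogen.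

The fork, then, lies in the arrangement of those pairs and in the name that goes with it. The first product is `Cl/C=C/c1ccccn1`, the E-alkene, with the chlorine and the ring on opposite sides of the double bond. The second is `Cl/C=C\c1ccccn1`, the Z-alkene, with the chlorine and the ring on the same side.

That leaves several questions open. Which transition state lies lower above the shared reactant, and by how much? Do the two products differ in energy as well? And since both paths move the same atom between the same two carbons, what differs between their transition states?

Begin with the moving hydrogen, and with the measures we need for it: the charges are IAO charges and the bond orders are of Wiberg's kind, in the IAO basis, at B3LYP-D3(BJ)/def2-SVP. In those terms, the two paths are about the same in the share of its change in bond order that H9-C2 has made, the share of its change in bond order that H9-C9 has made and the charge on H9, all at the transition state. That deals with the hydrogen and its two bonds, and we can come back to the remaining contrast once the energies stand.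

Now for the energies: what follows is electronic energy at ωB97M-V/def2-TZVP on geometries from B3LYP-D3(BJ)/def2-SVP in the gas phase, with each barrier counted from the reactant at its lowest located minimum, wherever nothing else is named. Set the two paths side by side, and from the Z-alkene path to the E-alkene path the barrier in electronic energy above the reactant at its lowest located minimum at ωB97M-V/def2-TZVP//B3LYP-D3(BJ)/def2-SVP in the gas phase goes down by 1.7 kcal/mol, from 10.7 kcal/mol to 9.0 kcal/mol. On this comparison, the E-alkene path is favoured over the Z-alkene path, of the paths computed.

Next come the two products: the reaction energy in electronic energy between the reactant and the product, each at its lowest located minimum at ωB97M-V/def2-TZVP//B3LYP-D3(BJ)/def2-SVP in the gas phase on the Z-alkene path, -58.9 kcal/mol, is higher than that on the E-alkene path, -60.6 kcal/mol.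

Take a second look at the barriers, now with the method that supplied the geometries: the barrier in electronic energy above the reactant at its lowest located minimum at B3LYP-D3(BJ)/def2-SVP in the gas phase on the Z-alkene path, 9.8 kcal/mol, and that on the E-alkene path, 8.8 kcal/mol, are about the same.

Back, then, to the transition states themselves. Two atoms stand at the centre of the change on both paths, the carbon that gives up the hydrogen and the carbon that receives it. Start with the atom that H9 leaves: the charge on C9 at the E-alkene transition state, -0.13 e, is more positive than that at the Z-alkene transition state, -0.17 e. Then take the atom that H9 reaches: the charge on C2 at the E-alkene transition state, -0.29 e, is more negative than that at the Z-alkene transition state, -0.26 e.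

Does the charge on C9 go along with the barrier in this pair?

In this pair the lower barrier in electronic energy above the reactant at its lowest located minimum at ωB97M-V/def2-TZVP//B3LYP-D3(BJ)/def2-SVP in the gas phase goes with the less negative charge on C9 at the transition state.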